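`C[N+:2](C)([O-:4])[CH2:6]/[CH:3]=[CH:1]/c1ccc(C#N)cc1`

Two methyl groups, the oxygen O4 and the methylene carbon C6 sit on the nitrogen N2 of the reactant, and a para-cyanophenyl group sits on the alkene carbon C1. The step as drawn is `C[N+:2](C)([O-:4])[CH2:6]/[CH:3]=[CH:1]/c1ccc(C#N)cc1>>C[N:2](C)[O:4][C@@H:1](c1ccc(C#N)cc1)[CH:3]=[CH2:6]`. As drawn, from left to right, this step is a [2,3]-Meisenheimer rearrangement of an allylic amine oxide.

The reactant `C[N+:2](C)([O-:4])[CH2:6]/[CH:3]=[CH:1]/c1ccc(C#N)cc1` is neutral overall and carries two separated formal charges: plus on N2 and minus on O4. The atoms O4, N2, C6, C3 and C1 make up an open chain of five atoms, with O4 and C1 at its two ends, and a trans double bond joins C3 to C1. The product `[CH2:6]=[CH:3][C@@H:1]([O:4][N:2](C)C)c1ccc(C#N)cc1` is an uncharged hydroxylamine derivative, with formal charges at neither N2 nor O4. One bond forms and one breaks as drawn. The new bond is C1-O4, which links the two ends of the chain, and the bond that is lost is C6-N2. Between them, C1-C3 drops to a single bond and C3-C6 rises to a double bond. C6, the allylic carbon on nitrogen in the reactant, is the terminal methylene of a vinyl group in the product. The reactant has no stereocentre. In the product the allylic carbon is C1, which bears O4, C3, the para-cyanophenyl group and one hydrogen. It is a stereocentre there, and the drawing gives it one configuration.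

Both reaction energies are taken between the reactant and the product, each at its lowest located minimum, the reactant side's energy being taken off the product side's; a single level serves throughout, B3LYP-D3(BJ)/def2-SVP in the gas phase, for geometries and harmonic frequencies too; throughout this class one molecule becomes another. This step's reaction energy is -11.5 kcal/mol in electronic energy and -12.5 kcal/mol with zero-point energy: a correction of -1.0 kcal/mol. The correction is a change in zero-point energy, the energy that every vibration keeps even at absolute zero: as many molecules leave as entered, and what changes is how stiff the vibrations are. Taking every class together, over 14,077 computed steps in which one molecule becomes another, none larger than 26 non-hydrogen atoms, 0.0 kcal/mol is the median correction, and from -0.9 kcal/mol to +1.8 kcal/mol lie four in five; for any such step of a class not counted here the electronic reaction energy stands as the estimate; margin 1.8 kcal/mol. The 33 steps counted for this class have their median correction at -0.7 kcal/mol, and four in five of the corrections lie between -1.0 kcal/mol and -0.1 kcal/mol; this step's own correction lies at the lower end of that range. To estimate the reaction energy with zero-point energy of a further step of this class, take 0.7 kcal/mol off its electronic reaction energy and allow 0.6 kcal/mol, as far as that range reaches from the median; what the margin covers is the correction's spread, not the error of a reaction energy. Here the rule by the count of molecules leaves -11.5 kcal/mol as it stands, and the calculation gives -12.5 kcal/mol: a gap of 1.0 kcal/mol, inside that rule's margin of 1.8 kcal/mol. The class's rule on this step: -11.5 kcal/mol less 0.7 kcal/mol gives -12.2 kcal/mol, 0.3 kcal/mol from the computed -12.5 kcal/mol, inside the class's margin of 0.6 kcal/mol; the nearer estimate is the class's.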